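`CNC(=O)/[CH:9]=[CH:2]/[CH2:4][O:3][C:1]#[N:7]`

The ring where the bonds change has six atoms: going round, C9, C2, C4, O3, C1, N7, and back to C9. Five links of that ring exist in the reactant, and the sixth has to be made. In the transition state, the amide carbonyl group is s-cis to the reacting C2-C9 double bond.

The reactant is `CNC(=O)/[CH:9]=[CH:2]/[CH2:4][O:3][C:1]#[N:7]`. Reading it from the left: a methyl on the amide nitrogen, the amide carbonyl carbon, then C9, which carries one hydrogen and is double-bonded to C2. C2 also carries one hydrogen and is joined to C4, a methylene carbon. The amide group and C4 are drawn trans across that double bond. C4 is bonded to O3, and O3 carries the cyano group, with C1 as its carbon and N7 as its nitrogen, triply bonded to each other.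

In this step N7-C9 forms, a new bond from the cyano nitrogen to the carbon that bears the amide group, and O3-C4 breaks, which parts the oxygen from the methylene carbon. The other four ring bonds change order: C1-O3 rises to a double bond, C4-C2 rises to a double bond, N7-C1 drops from triple to double, and C2-C9 drops to a single bond.

The product is `CNC(=O)[C@@H:9]([CH:2]=[CH2:4])[N:7]=[C:1]=[O:3]`. C9 now has four different substituents: one hydrogen, the amide group, which stays on it, N7, and C2. N7, C1 and O3 make up the isocyanate group, attached through N7, with C1 in the middle. C2 and C4 make up a vinyl group, with C4 as its terminal methylene. The product is drawn with one defined stereocentre, at C9, and the reactant has none. Outside the ring no connection changes: the amide carbonyl, the amide nitrogen and its methyl stay as drawn.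

For this reaction's class there is a card, counted over 46 reactions that we computed ourselves; as drawn, each is a [3,3]-sigmatropic rearrangement of an allylic cyanate or thiocyanate to an isocyanate or isothiocyanate, and each has a path that joins its two ends; all of them vary in the (E) group on the end carbon of the allyl part of the cyanate. A barrier counts from the minimum at the reactant end of the path; all energies are electronic, at ωB97M-V/def2-TZVP//B3LYP-D3(BJ)/def2-SVP in the gas phase. The card's median barrier is 18.0 kcal/mol, and eight of ten of its barriers lie between 13.1 kcal/mol and 19.0 kcal/mol. The card's test on itself: each member is left out in turn and given the median of the others; the mean absolute error is 1.6 kcal/mol, and 76% of the estimates lie within two kcal/mol. For this reaction the estimate, the median of the other members, is 18.0 kcal/mol. Its calculated barrier is 17.2 kcal/mol. Against the card's middle eight tenths this barrier lies inside the span. The estimate is 0.8 kcal/mol too high; this miss is smaller than the card's mean error, 1.6 kcal/mol. At the saddle point, N7-C9: between 2.42 Å and 2.59 Å in eight of ten of the card's reactions, 2.49 Å by the card's estimate, 2.49 Å in the calculation; O3-C4: between 2.03 Å and 2.10 Å in eight of ten of the card's reactions, 2.06 Å by the card's estimate, 2.06 Å in the calculation. As judged by how far its bonds have changed, the saddle point is early.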